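How high is the barrier of this step, and how far does the number differ from one level of theory to another?

Start with the ring of atoms in which the bonds change, and read it off the reaction as drawn, `COC(=O)[c:4]1o[cH:3][cH:8][cH:1]1.CCOC[CH:9]=[O:7]>>CCOC[C@H:9]1[C@H:3]2O[C@:4](C(=O)OC)([CH:1]=[CH:8]2)[O:7]1`: at the saddle point C3, C8, C1, C4, O7 and C9 form a ring of six atoms, and the transition state is exo. As drawn, from left to right, this step is a hetero-Diels-Alder reaction of a diene with a heterodienophile.

Now walk round the structures with me. The first reactant is a five-membered ring that holds one oxygen. C4 carries the ester group, C3 carries a hydrogen, and both of these carbons stand next to the ring oxygen. In the second reactant, C9 is doubly bonded to O7 and carries a hydrogen and the ethoxymethyl group. Two bonds form: C3-C9 joins carbon to carbon, and C4-O7 joins carbon to oxygen. C9-O7 drops to a single bond. C8-C1 rises to a double bond, while C3-C8 and C1-C4 each drop to a single bond. In the product, C3 and C4 are linked three ways: through the old ring oxygen, through C8 and C1, and through C9 and O7.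

The saddle point and the minima on both sides were optimised at B3LYP-D3(BJ)/def2-SVP, the geometry's own level. Each other level is a single point on those structures: the atoms stay where they are, and the energy alone is taken anew.

That leaves you some open questions. How high is the barrier at the geometry's own level? What does going to M06-2X/6-311+G(d,p) do to it, and what does going to ωB97X-D/def2-TZVP do? And what reaction energy belongs to each level?

What follows is electronic energy at B3LYP-D3(BJ)/def2-SVP in the gas phase, with each barrier counted from the separated molecules, wherever nothing else is named. Take the shifts before the barriers themselves, one level at a time. Set against B3LYP-D3(BJ)/def2-SVP, M06-2X/6-311+G(d,p)//B3LYP-D3(BJ)/def2-SVP raises the barrier, counted from the separated molecules, by 2.1 kcal/mol; both barriers are in electronic energy in the gas phase. Turning to the other single-point level, set against B3LYP-D3(BJ)/def2-SVP, ωB97X-D/def2-TZVP//B3LYP-D3(BJ)/def2-SVP raises the barrier, counted from the separated molecules, by 5.4 kcal/mol; both barriers are in electronic energy in the gas phase.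

With both shifts in hand, here are the barriers themselves, with the geometry's own level at the head of the list. Keeping the structures of the saddle point and of the minima on both sides as B3LYP-D3(BJ)/def2-SVP gave them, the barrier in electronic energy above the separated molecules in the gas phase is 23.5 kcal/mol at B3LYP-D3(BJ)/def2-SVP, 25.6 kcal/mol at M06-2X/6-311+G(d,p) and 28.9 kcal/mol at ωB97X-D/def2-TZVP.

Now the two sides of the step, reactants against product, level by level in that same order. The calculation puts the step at a 9.4 kcal/mol reaction energy at B3LYP-D3(BJ)/def2-SVP in the gas phase, in electronic energy, between the separate, relaxed molecules of the two sides. Beside it stands a 5.4 kcal/mol reaction energy at M06-2X/6-311+G(d,p)//B3LYP-D3(BJ)/def2-SVP in the gas phase, in electronic energy, between the separate, relaxed molecules of the two sides. The third entry is a 9.6 kcal/mol reaction energy at ωB97X-D/def2-TZVP//B3LYP-D3(BJ)/def2-SVP in the gas phase, in electronic energy, between the separate, relaxed molecules of the two sides.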